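Student: Which bonds have to change in `[CH2:9]=[N+:2]=[N-:5].FC(F)(F)[C:3]#[N:6]>>FC(F)(F)[C:3]1=[N:6][N:5]=[N:2][CH2:9]1`, and what does the drawing show at each reacting atom?

Tutor: Two bonds have to be made, C9-C3 and N5-N6, and none has to break outright. As drawn, from left to right, this step is a 1,3-dipolar cycloaddition of a diazo compound to a nitrile. On the left stands diazomethane, a chain of three atoms. C9 carries two hydrogens and is doubly bonded to N2, which bears a formal positive charge; N2 is doubly bonded to the terminal N5, which bears a formal negative charge. Beside it stands trifluoroacetonitrile, where C3 carries the trifluoromethyl group and is triply bonded to the terminal N6. On the right stands one neutral molecule, `FC(F)(F)[C:3]1=[N:6][N:5]=[N:2][CH2:9]1`, with a five-membered ring of C9, N2, N5, N6 and C3. In that ring, C9-N2 drops to a single bond, and C3-N6 is a double bond. Neither N2 nor N5 bears a formal charge there.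

Both levels are run on one set of geometries, from B3LYP-D3(BJ)/def2-SVP; electronic energies in the gas phase are used throughout; reaction energies are differences between the separate, relaxed molecules of the two sides. This step's reaction energy reads -14.8 kcal/mol at B3LYP/def2-SVP and -18.9 kcal/mol at B3LYP-D3(BJ)/def2-SVP: a shift of -4.1 kcal/mol. For this class (63 counted steps), the median shift is -6.5 kcal/mol and eight of ten fall between -8.5 kcal/mol and -5.0 kcal/mol; among those counted, this step lies over that span. For a further step of this class, its reaction energy at B3LYP/def2-SVP less 6.5 kcal/mol stands for the one at B3LYP-D3(BJ)/def2-SVP, give or take 2.0 kcal/mol (how far that span reaches from its median); the margin tells how well the one level can stand in for the other in this class, not how accurate either is. Applied to this step, the rule turns -14.8 kcal/mol into -21.3 kcal/mol (less 6.5 kcal/mol); the calculation at B3LYP-D3(BJ)/def2-SVP has -18.9 kcal/mol; the two values lie 2.4 kcal/mol apart, outside the margin.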